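Start with the groups on and next to the reacting atoms, as the drawing gives them: `C[S@:6](=[O:8])[C:2](C)(C)[CH3:3]>>C[S:6][OH:8].C[C:2](C)=[CH2:3]`. The step drawn here, read from left to right, is a sulfoxide syn elimination.

The reactant, `C[S@:6](=[O:8])[C:2](C)(C)[CH3:3]`, is tert-butyl methyl sulfoxide. S6 carries a methyl group, O8 by a drawn double bond, and C2, the central carbon of the tert-butyl group. The sulfur is drawn with a defined handedness. C2 bears S6 and three methyl groups, and C3 is the carbon of one of those three. H3 is one of the three hydrogens on C3. The other two methyl groups on C2 and the methyl group on S6 hold none of the bonds that change. Traced through the reactant, the path of reacting atoms runs from O8 through S6, C2 and C3 to H3, with oxygen at one end and hydrogen at the other. No formal charge is drawn on any atom on either side.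

Five bonds change. H3-C3 breaks and H3-O8 forms, which carries H3 from carbon to oxygen. C2-S6 breaks, and the one molecule becomes two. C3-C2 rises to a double bond, and S6-O8 drops to a single bond. The sulfur product, `C[S:6][OH:8]`, is methanesulfenic acid: O8 now bears the former H3, S6 holds just its methyl group and O8, and the drawn handedness at sulfur is gone. The carbon product, `[CH2:3]=[C:2](C)C`, is isobutene: C3 is now a methylene end, and C2 bears the two remaining methyl groups.

Geometries from B3LYP-D3(BJ)/def2-SVP; on them electronic energies in the gas phase, barriers from the reactant at its lowest located minimum. The barrier of this step: 21.6 kcal/mol at B3LYP/def2-SVP; 22.4 kcal/mol at B3LYP-D3(BJ)/def2-SVP; the move, +0.8 kcal/mol. Over 48 steps of the class, computed alike, that change has a median of +0.7 kcal/mol; its middle eight tenths run from -0.3 kcal/mol to +1.4 kcal/mol: this step lies inside that span. A next step of this class computed alike: its barrier at B3LYP/def2-SVP plus the class's median, give or take 1.0 kcal/mol, is what to expect at B3LYP-D3(BJ)/def2-SVP: it held in eight of ten or more of these steps. This step's own sum, 22.3 kcal/mol, misses its barrier at B3LYP-D3(BJ)/def2-SVP by 0.1 kcal/mol: within the allowance; without the median added the miss is 0.8 kcal/mol; this step is one of the 48 steps counted. This step's barrier is better taken from ωB97M-V/def2-TZVP, which on the same geometries gives 35.1 kcal/mol.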